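I start with the step as drawn: `COc1cccc([C:9]#[N+:8][O-:6])c1.FC(F)(F)[C:3]#[CH:5]>>COc1cccc(-[c:9]2[n:8][o:6][c:3](C(F)(F)F)[cH:5]2)c1`. C9 carries the aryl ring, and a methoxy group sits meta on that ring. C9 is bonded to N8, which has the formal positive charge, and N8 is bonded to O6, which has the formal negative charge. On the other partner, C3 carries the trifluoromethyl group and C5 carries a hydrogen.

As drawn, from left to right, this step is a 1,3-dipolar cycloaddition of a nitrile oxide to an alkyne.

The new bonds are C9-C5 and O6-C3. The reacting atoms form a ring of five atoms. The aryl-bearing carbon ends up on the carbon with the hydrogen, and the oxygen ends up on the carbon with the trifluoromethyl group.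

How high is the climb? The forecaster reasoned that the trifluoromethyl group would lower the acceptor level of the alkyne. It expected a barrier somewhat below that of a plain alkyne case.

How far down does the step go? The forecaster expected a strongly downhill step because two pi bonds would be traded for two sigma bonds. It reasoned that a high-energy dipole would be consumed and that a new ring would be created. The forecaster thought the trifluoromethyl group would do the product no notable harm.

Now I need numbers. Here the level is ωB97M-V/def2-TZVP//B3LYP-D3(BJ)/def2-SVP in the gas phase, energies are told in electronic energy and a barrier is measured from the separated molecules, save where something else is named.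

I begin with the bare saddle point, and the calculation gives a barrier of 12.7 kcal/mol at ωB97M-V/def2-TZVP//B3LYP-D3(BJ)/def2-SVP in the gas phase, in electronic energy, above the separated molecules. The blind forecast of 12.0 kcal/mol for the barrier in electronic energy above the separated molecules at ωB97M-V/def2-TZVP//B3LYP-D3(BJ)/def2-SVP in the gas phase turned out 0.7 kcal/mol too low, which counts as a hit.

I go on to the other kinds of energy. Zero-point energy is the vibrational energy a molecule keeps even in its lowest state. With that term in, I write down a barrier of 13.1 kcal/mol at ωB97M-V/def2-TZVP//B3LYP-D3(BJ)/def2-SVP in the gas phase, in electronic energy with zero-point energy, above the separated molecules. Enthalpy comes next, and I note a barrier of 12.9 kcal/mol at ωB97M-V/def2-TZVP//B3LYP-D3(BJ)/def2-SVP in the gas phase, in enthalpy, above the separated molecules. Then free energy: the step has a barrier of 24.5 kcal/mol at ωB97M-V/def2-TZVP//B3LYP-D3(BJ)/def2-SVP in the gas phase, in free energy (harmonic, 1 atm), above the separated molecules. I change the standard state and get a barrier of 22.6 kcal/mol at ωB97M-V/def2-TZVP//B3LYP-D3(BJ)/def2-SVP in the gas phase, in free energy (harmonic, 1 M), above the separated molecules. I go back and treat the low modes differently, which brings a barrier of 26.0 kcal/mol at ωB97M-V/def2-TZVP//B3LYP-D3(BJ)/def2-SVP in the gas phase, in free energy (low modes after Grimme, 1 atm), above the separated molecules. Both changes at once leave a barrier of 24.1 kcal/mol at ωB97M-V/def2-TZVP//B3LYP-D3(BJ)/def2-SVP in the gas phase, in free energy (low modes after Grimme, 1 M), above the separated molecules.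

Then I keep the same geometries and swap the method. With the saddle point and the minima on both sides kept as optimised at B3LYP-D3(BJ)/def2-SVP, the barrier in electronic energy above the separated molecules in the gas phase comes to 8.9 kcal/mol at B3LYP-D3(BJ)/def2-SVP, 12.7 kcal/mol at B3LYP/6-31G(d), 8.9 kcal/mol at PBE0-D3(BJ)/def2-SVP and 12.7 kcal/mol at ωB97M-V/def2-TZVP. I take the shifts one at a time. With B3LYP-D3(BJ)/def2-SVP as the reference, B3LYP/6-31G(d)//B3LYP-D3(BJ)/def2-SVP gives a barrier, counted from the separated molecules, that is 3.8 kcal/mol higher, in electronic energy in the gas phase. From B3LYP-D3(BJ)/def2-SVP to PBE0-D3(BJ)/def2-SVP//B3LYP-D3(BJ)/def2-SVP the barrier, counted from the separated molecules, moves by 0.0 kcal/mol: the two values count as about the same; both barriers are in electronic energy in the gas phase.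

Now I follow the step to its end. The path has a reaction energy of -79.3 kcal/mol at B3LYP-D3(BJ)/def2-SVP in the gas phase, in electronic energy, between the minima at the two ends of the path. It also has a reaction energy of -84.1 kcal/mol at ωB97M-V/def2-TZVP//B3LYP-D3(BJ)/def2-SVP in the gas phase, in electronic energy, between the minima at the two ends of the path. The step has a reaction energy of -86.9 kcal/mol at ωB97M-V/def2-TZVP//B3LYP-D3(BJ)/def2-SVP in the gas phase, in electronic energy, between the separate, relaxed molecules of the two sides. The blind forecast of -76.0 kcal/mol for the reaction energy in electronic energy between the separate, relaxed molecules of the two sides at ωB97M-V/def2-TZVP//B3LYP-D3(BJ)/def2-SVP in the gas phase turned out 10.9 kcal/mol too high.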